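`[CH:6]#[N+:4][CH2-:8].CN(C)C(=O)[CH:1]=[C:2](C)C`

Both alkenes carry two methyl groups on one carbon, C2, and a single group on the other, C1: `CC(C)=CC(=O)N(C)C` has a dimethylcarbamoyl group there and `COC(C=C(C)C)OC` a dimethoxymethyl group. Each meets the same partner, the nitrile ylide `[CH:6]#[N+:4][CH2-:8]`, whose two ends, C6 and C8, are both joined to N4. For the dimethylcarbamoyl member the reaction is `[CH:6]#[N+:4][CH2-:8].CN(C)C(=O)[CH:1]=[C:2](C)C>>CN(C)C(=O)[C@H:1]1[CH:6]=[N:4][CH2:8][C:2]1(C)C`. The new bonds are C6-C1 and C8-C2. The product is a five-membered ring holding one nitrogen. The group that differs sits directly on C1, one of the atoms taking a new bond. In the dimethylcarbamoyl group a carbonyl carbon is attached to C1; in the dimethoxymethyl group it is a saturated carbon bearing two methoxy groups.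

From these structures the forecaster reasoned that the ylide would be a strongly nucleophilic dipole and that the barrier would depend on how low the empty orbital of the alkene sits. The forecaster judged that the dimethoxymethyl group would leave the double bond an isolated olefin and a poor partner for such a dipole. The forecaster thought the dimethylcarbamoyl carbonyl would conjugate with C1 and C2 and pull electron density out of the double bond. It reasoned that the nitrogen lone pair would feed back into that carbonyl, and it expected the activation to be moderate. The forecaster expected the dimethylcarbamoyl member to have the lower barrier, and it guessed a size for the gap.

Unless the sentence names something else, read every energy as electronic energy at ωB97M-V/def2-TZVP on geometries from B3LYP-D3(BJ)/def2-SVP in the gas phase and every barrier as measured from the separated molecules. The blind forecast that the dimethylcarbamoyl member would have the lower barrier holds: the barrier in electronic energy above the separated molecules at ωB97M-V/def2-TZVP//B3LYP-D3(BJ)/def2-SVP in the gas phase for the dimethylcarbamoyl member, 7.8 kcal/mol, is lower than that for the dimethoxymethyl member, 10.0 kcal/mol. In the calculation, the barrier in electronic energy above the separated molecules at ωB97M-V/def2-TZVP//B3LYP-D3(BJ)/def2-SVP in the gas phase of the dimethylcarbamoyl member lies 2.2 kcal/mol below that of the dimethoxymethyl member. As for the size of that gap, the blind forecast of 4.0 kcal/mol for the gap by which the dimethylcarbamoyl member would lie below the other, both barriers taken in electronic energy above the separated molecules at ωB97M-V/def2-TZVP//B3LYP-D3(BJ)/def2-SVP in the gas phase, came out 1.8 kcal/mol too large, which counts as a hit.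

By bond order is meant the Wiberg bond order in the IAO basis, by charge the IAO charge, at B3LYP-D3(BJ)/def2-SVP. The group that differs sits on C1. The bond to look at next is C6-C1. C6-C1 at the transition state of the dimethylcarbamoyl member, 2.49 Å, is longer than that bond at the transition state of the dimethoxymethyl member, 2.38 Å. At the other end of the ylide, C8-C2 at the transition state of the dimethylcarbamoyl member, 2.31 Å, is shorter than that bond at the transition state of the dimethoxymethyl member, 2.51 Å. Taking the dimethylcarbamoyl member on its own, C8-C2 at the transition state of the dimethylcarbamoyl member, 2.31 Å, is shorter than C6-C1, 2.49 Å. For the dimethoxymethyl member on its own, C6-C1 at the transition state of the dimethoxymethyl member, 2.38 Å, is shorter than C8-C2, 2.51 Å. By the progress of the bonds, C6-C1 and C8-C2 are about equally far along at the transition state of the dimethoxymethyl member.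

Turning to the charges on the alkene carbons, the charge on C1 at the transition state of the dimethoxymethyl member, -0.18 e, is more positive than that at the transition state of the dimethylcarbamoyl member, -0.22 e, and the charge on C2 at the transition state of the dimethylcarbamoyl member, 0.04 e, is more positive than that at the transition state of the dimethoxymethyl member, 0.00 e. On the two ends of the ylide, the charge on C8 at the transition state of the dimethoxymethyl member, -0.25 e, is more negative than that at the transition state of the dimethylcarbamoyl member, -0.22 e, and the charge on C6 at the transition state of the dimethoxymethyl member, -0.09 e, and that at the transition state of the dimethylcarbamoyl member, -0.11 e, are about the same. As for the place of the saddle point on the path, the transition state is early in both members. The step ends at the ring product, where the reaction energy in electronic energy between the separate, relaxed molecules of the two sides at ωB97M-V/def2-TZVP//B3LYP-D3(BJ)/def2-SVP in the gas phase for the dimethylcarbamoyl member, -73.2 kcal/mol, is higher than that for the dimethoxymethyl member, -74.7 kcal/mol. A second pair of barriers stands beside these: the barrier in electronic energy above the separated molecules at B3LYP-D3(BJ)/def2-SVP in the gas phase for the dimethoxymethyl member, 7.1 kcal/mol, is higher than that for the dimethylcarbamoyl member, 5.0 kcal/mol.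

Does the C6-C1 distance at the transition state go along with the barrier here?

In this pair the lower barrier in electronic energy above the separated molecules at ωB97M-V/def2-TZVP//B3LYP-D3(BJ)/def2-SVP in the gas phase goes with the longer C6-C1 distance at the transition state.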